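Which bonds change in the step `C[B:1](C)[C@H:4]1[CH:3]=[CH:2][CH:9]=[C:6]1c1ccncc1>>C[B:1](C)[C@@H:3]1[CH:4]=[C:6](c2ccncc2)[CH:9]=[CH:2]1`, and how high is its barrier?

A dimethylboryl group and a pyridine ring sit on neighbouring ring carbons of the reactant: boron B1, which bears two methyl groups, is bonded to C4, and C6, the neighbour of C4, carries the pyridine ring through the ring carbon opposite its nitrogen. C4 is the one saturated carbon of the ring, and besides B1 it bears a hydrogen and is bonded to C3 and C6. The ring has five carbons, joined in the sequence C4, C3, C2, C9, C6, and holds two double bonds, C3-C2 and C9-C6. C3, C2 and C9 bear one hydrogen each, and C6 bears none. Boron has three bonds, to the two methyl carbons and to C4, and no atom of the molecule carries a formal charge as drawn.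

As drawn, from left to right, this step is a [1,5]-sigmatropic shift of a boryl group around a cyclopentadiene ring.

One bond forms and one breaks: B1-C3 forms and B1-C4 breaks, so boron passes from C4 to C3, the other ring neighbour of C4 that bears a hydrogen. The ring double bonds change places in the same step. C3-C2 drops to a single bond and C9-C6 drops to a single bond, while C4-C6 rises to a double bond and C2-C9 rises to a double bond. The two methyl groups stay on boron, and the pyridine ring stays on C6.

What is new in the product is the saturated carbon C3, which now bears boron and one hydrogen, and the double-bond carbon C4, which now stands between C3 and the pyridine-bearing C6.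

B3LYP-D3(BJ)/def2-SVP for energies, geometries and harmonic frequencies alike, an ideal gas at 298.15 K and 1 atm; in this class one molecule passes through the saddle point, and barriers count from the reactant at its lowest located minimum. A Gibbs free energy of activation adds to the electronic barrier the changes in zero-point energy, thermal enthalpy and, times minus the temperature, entropy. A correction of +0.6 kcal/mol leads from 5.3 kcal/mol in electronic energy to 5.9 kcal/mol in free energy. One molecule keeps its translation and nearly all its rotation: the entropy term alone comes to +1.3 kcal/mol. Over 46 counted reactions of the class: a median of +0.8 kcal/mol, +0.3 kcal/mol to +1.2 kcal/mol for four in five; here it lies inside that range. A margin of 0.5 kcal/mol around the electronic barrier plus 0.8 kcal/mol took in at least four in five of these reactions: keep it for a further reaction. For this reaction the sum is 6.1 kcal/mol, the computed barrier 5.9 kcal/mol: a gap of 0.2 kcal/mol, inside the margin.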